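Bonds to track in `O=[N+]([O-])c1cccc([C@:2]2(C(F)(F)F)[CH2:4][C:6](=O)[O:3]2)c1>>O=[C:6]=[CH2:4].O=[N+]([O-])c1cccc([C:2](C(F)(F)F)=[O:3])c1`: C4-C2 and O3-C6 are the two that break, while C4-C6 and C2-O3 stay and end up double. As drawn, from left to right, this step is a [2+2] cycloreversion of a beta-lactone to a ketene and a carbonyl compound. The reactant `O=[C:6]1[CH2:4][C@:2](c2cccc([N+](=O)[O-])c2)(C(F)(F)F)[O:3]1` is the beta-lactone, a four-membered ring of C2, C4, C6 and O3. Going round it, C2 is bonded to C4, C4 to C6, C6 to O3, and O3 back to C2. C6 is the carbonyl carbon of the lactone: it carries an exocyclic oxygen through a double bond and is joined to the ring oxygen O3. C4 is a methylene carbon, with two hydrogens on it. C2 is the stereocentre: it bears a trifluoromethyl group and a phenyl ring with a nitro group meta to the point of attachment. The two breaking bonds share no atom. C4-C2 joins the methylene carbon to the substituted carbon, and O3-C6 joins the ring oxygen to the carbonyl carbon. On the product side the ring is gone and two molecules stand in its place. C4-C6 rises to a double bond in the ketene `[CH2:4]=[C:6]=O`, where C6 bears its exocyclic oxygen and C4 its two hydrogens. C2-O3 rises to a double bond in the carbonyl compound `[O:3]=[C:2](c1cccc([N+](=O)[O-])c1)C(F)(F)F`, where O3 is the carbonyl oxygen and C2 bears the trifluoromethyl group and the nitrophenyl ring. Electronic energies in the gas phase, barriers from the reactant at its lowest located minimum; both levels on geometries from B3LYP-D3(BJ)/def2-SVP. This step's barrier is 53.0 kcal/mol at B3LYP-D3(BJ)/def2-SVP and 50.1 kcal/mol at B3LYP-D3(BJ)/def2-TZVP: it moves by -2.9 kcal/mol. The 161 steps of its class computed alike show -2.7 kcal/mol in the median for that change, eight of ten between -3.6 kcal/mol and -2.3 kcal/mol: this step lies inside that span. What to allow for on a next step of this class computed alike: 0.9 kcal/mol around the barrier at B3LYP-D3(BJ)/def2-SVP with the class's median added, as in eight of ten or more of these steps. Held against this step: the sum, 50.3 kcal/mol, lies 0.2 kcal/mol from the barrier at B3LYP-D3(BJ)/def2-TZVP, 50.1 kcal/mol: inside the allowance. With the geometries unchanged, a better level, ωB97M-V/def2-TZVP, gives this step a barrier of 57.4 kcal/mol.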